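How high is the barrier of this step, when one saddle point can be quoted as several different numbers?

Start with the drawing: `COC(=O)C[C:1](=O)[O:5]/[CH:8]=[CH:2]\[C:4](C)=[O:9]>>COC(=O)C[C:1](=O)[O:9]/[C:4](C)=[CH:2]\[CH:8]=[O:5]`. C1 is a carbonyl carbon. It bears a methylene group that leads to the methyl ester group, and it is bonded to O5. O5 sits on C8, and C8 is double-bonded to C2. C2 is joined to C4, which carries a methyl group and the carbonyl oxygen O9. O9-C1 forms and O5-C1 breaks in the same step. As drawn, C4-C2 rises to a double bond, C8-O5 rises to a double bond, O9-C4 drops to a single bond and C2-C8 drops to a single bond.

As drawn, from left to right, this step is a 1,5-shift of an acyl group between the two oxygens of an enol ester of a 1,3-dicarbonyl compound.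

What would one expect from these structures? The forecaster pictured C1 passing through a tetrahedral-like geometry with both oxygens partly bound. It reasoned that the carbonyl at C1 would pyramidalize and lose conjugation at the saddle point. It judged that such a rearrangement would be less facile than a proton shift. For the two ends of the step, the forecaster reasoned that going from ketone to aldehyde would cost a little. It thought that the extra methyl group on the double bond would give some back. It concluded that these effects would roughly cancel and that the step would be slightly uphill.

Energies are given in electronic energy at ωB97M-V/def2-TZVP//B3LYP-D3(BJ)/def2-SVP in the gas phase, unless something else is named, and a barrier is counted from the reactant at its lowest located minimum. Begin with the bare electronic energy, where the calculation gives a barrier of 17.4 kcal/mol in electronic energy above the reactant at its lowest located minimum at ωB97M-V/def2-TZVP//B3LYP-D3(BJ)/def2-SVP in the gas phase. The blind forecast of 27.0 kcal/mol for the barrier in electronic energy above the reactant at its lowest located minimum at ωB97M-V/def2-TZVP//B3LYP-D3(BJ)/def2-SVP in the gas phase lies 9.6 kcal/mol over the calculated value.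

Now go from one kind of energy to the next. The first stop is a barrier of 16.6 kcal/mol in electronic energy with zero-point energy above the reactant at its lowest located minimum at ωB97M-V/def2-TZVP//B3LYP-D3(BJ)/def2-SVP in the gas phase. The enthalpy stop shows a barrier of 16.1 kcal/mol in enthalpy above the reactant at its lowest located minimum at ωB97M-V/def2-TZVP//B3LYP-D3(BJ)/def2-SVP in the gas phase. The harmonic treatment brings a barrier of 18.0 kcal/mol in free energy (harmonic, 1 atm) above the reactant at its lowest located minimum at ωB97M-V/def2-TZVP//B3LYP-D3(BJ)/def2-SVP in the gas phase.

A standard state names the reference to which a free energy refers, and for a dissolved species that reference is a fixed concentration of solute. The Grimme route comes to a barrier of 17.5 kcal/mol in free energy (low modes after Grimme, 1 M) above the reactant at its lowest located minimum at ωB97M-V/def2-TZVP//B3LYP-D3(BJ)/def2-SVP in the gas phase.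

Keep the geometries and vary the method: on the geometries optimised at B3LYP-D3(BJ)/def2-SVP, the saddle point's and those of the minima on both sides, the barrier in electronic energy above the reactant at its lowest located minimum in the gas phase comes to 14.9 kcal/mol at B3LYP-D3(BJ)/def2-SVP, 15.2 kcal/mol at B3LYP-D3(BJ)/6-31G(d), 16.1 kcal/mol at PBE0-D3(BJ)/def2-TZVP, 18.5 kcal/mol at ωB97X-D/6-311+G(d,p) and 17.4 kcal/mol at ωB97M-V/def2-TZVP. Going from B3LYP-D3(BJ)/def2-SVP to ωB97X-D/6-311+G(d,p)//B3LYP-D3(BJ)/def2-SVP, in electronic energy in the gas phase, raises the barrier, counted from the reactant at its lowest located minimum, by 3.6 kcal/mol.

The continuum media come last. For acetonitrile, going from the gas phase to the SMD (solvation model based on density) continuum model of acetonitrile at B3LYP-D3(BJ)/def2-SVP, in electronic energy, moves the barrier, counted from the reactant at its lowest located minimum, by 0.2 kcal/mol, which counts as about the same.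

Where does the step lead? The path ends with a 0.4 kcal/mol reaction energy in electronic energy between the minima at the two ends of the path at ωB97M-V/def2-TZVP//B3LYP-D3(BJ)/def2-SVP in the gas phase. The two sides also have a 3.2 kcal/mol reaction energy in electronic energy between the separate, relaxed molecules of the two sides at ωB97M-V/def2-TZVP//B3LYP-D3(BJ)/def2-SVP in the gas phase. The blind forecast of 2.0 kcal/mol for the reaction energy in electronic energy between the separate, relaxed molecules of the two sides at ωB97M-V/def2-TZVP//B3LYP-D3(BJ)/def2-SVP in the gas phase lies 1.2 kcal/mol under the calculated value and counts as a hit.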